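`O=[c:3]1[o:7][n:5][c:2](-[c:4]2ccncc2)[o:9]1`

Which of the bonds C4-N5, C4-C2, N5-O7 and C3-O9 are made and which are broken in `O=[c:3]1[o:7][n:5][c:2](-[c:4]2ccncc2)[o:9]1>>O=[C:3]=[O:7].c1c[c:4]([N:5]=[C:2]=[O:9])ccn1`?

As drawn, from left to right, this step is a loss of carbon dioxide from a dioxazolone to an isocyanate (the Lossen type).

C4-N5 is the one new bond: C4 passes from C2 to N5, so C4-C2 breaks. N5-O7 and C3-O9 break as well, which makes three broken bonds in all. Now take the molecules one at a time. The reactant `O=[c:3]1[o:7][n:5][c:2](-[c:4]2ccncc2)[o:9]1` is a five-membered ring of C3, O7, N5, C2 and O9. C3 carries a carbonyl oxygen outside the ring and is bonded to both ring oxygens, O7 and O9. N5 has two neighbours, O7 and C2, and its bond to C2 is drawn double. C2 carries the pyridine ring through C4, the ring carbon opposite the pyridine nitrogen. On the product side, `O=[C:3]=[O:7]` is carbon dioxide, built from C3, its carbonyl oxygen and O7, and O7-C3 rises to a double bond. The other product, `[O:9]=[C:2]=[N:5][c:4]1ccncc1`, is the isocyanate: a chain of N5, C2 and O9 attached to the pyridine ring at C4. In that chain, C2-O9 rises to a double bond, and C2 has N5 and O9 as its two neighbours.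

Reaction energies are differences between the separate, relaxed molecules of the two sides; both levels are run on one set of geometries, from B3LYP-D3(BJ)/def2-SVP; all energies are electronic energies in the gas phase.

At B3LYP/def2-SVP this step's reaction energy is -46.8 kcal/mol; at B3LYP-D3(BJ)/def2-SVP it is -43.3 kcal/mol: the reaction energy shifts by +3.5 kcal/mol.

In this class, with 256 steps counted, the median shift is +3.5 kcal/mol, with eight of ten between +3.2 kcal/mol and +4.2 kcal/mol; this step is among those counted and lies inside that span.

Given a further step of the class, the estimate of the reaction energy at B3LYP-D3(BJ)/def2-SVP is the value at B3LYP/def2-SVP plus 3.5 kcal/mol, give or take 0.7 kcal/mol, that span's farthest reach from its median; the margin is on the shift between the two levels alone, not on how accurate either level is.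

On this step -46.8 kcal/mol plus 3.5 kcal/mol gives -43.3 kcal/mol, which is the value computed at B3LYP-D3(BJ)/def2-SVP to the tenth.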